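`C[c:5]1[n:8][n:2][n:7](-c2cccc(-c3ccc(Cl)cc3)c2)[n:4]1`

Take C5-N8 and N7-N2: these are the two bonds that have to break in this reaction, `C[c:5]1[n:8][n:2][n:7](-c2cccc(-c3ccc(Cl)cc3)c2)[n:4]1>>C[C:5]#[N+:4][N-:7]c1cccc(-c2ccc(Cl)cc2)c1.[N:8]#[N:2]`. As drawn, from left to right, this step is a loss of dinitrogen from a 2,5-disubstituted tetrazole to a nitrile imine. What is the reactant, then? It is a five-membered ring of one carbon and four nitrogens, and you walk round it as C5, N8, N2, N7, N4 and back to C5. Which ring atoms carry something beyond the ring? Two of them. C5 bears a methyl group. N7 bears a phenyl ring. That ring carries, meta to N7, a second phenyl ring, which has a chlorine para to the link between the two rings. N8, N2 and N4 bear no substituent. Now cut the ring. Where does it open? At C5-N8 on one side and at N7-N2 on the other, and those two cuts lift out the neighbouring pair N2 and N8 as one small molecule, dinitrogen. No bond forms between atoms that were apart in the ring: N2-N8 is the link these two atoms already share, and it is drawn as a triple bond in the dinitrogen. The other product is an open chain of C5, N4 and N7. C5-N4 is drawn as a triple bond there, C5 keeps its methyl group, N4 carries a formal positive charge, and N7 carries a formal negative charge along with its aryl group. The chlorine and both phenyl rings appear unchanged on the two sides of the arrow. Electronic energies in the gas phase, barriers from the reactant at its lowest located minimum; both levels on geometries from B3LYP-D3(BJ)/def2-SVP. +7.5 kcal/mol: by so much this step's barrier moves from B3LYP-D3(BJ)/def2-SVP, 39.1 kcal/mol, to ωB97M-V/def2-TZVP, 46.6 kcal/mol. That move has a median of +7.9 kcal/mol in its class (171 steps computed alike) and runs from +7.0 kcal/mol to +9.0 kcal/mol in eight of ten: this step lies inside that span. What to allow for on a next step of this class computed alike: 1.1 kcal/mol around the barrier at B3LYP-D3(BJ)/def2-SVP with the class's median added, as in eight of ten or more of these steps. For this step too the sum came within the allowance: 47.0 kcal/mol, 0.4 kcal/mol from its barrier at ωB97M-V/def2-TZVP; with nothing added the two barriers lie 7.5 kcal/mol apart; this step is one of the 171 steps counted.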